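Which bonds have to be made and broken in `C[C:8](=[CH2:7])[CH2:4][S@:3](C)=[N:9]C(=O)c1cccnc1>>C[C:8]([CH2:7][N:9](C(=O)c1cccnc1)[S:3]C)=[CH2:4]`?

As drawn, from left to right, this step is a [2,3] rearrangement of an allyl sulfilimine to an N-allyl sulfenamide.

C7-N9 forms and C4-S3 breaks. In the same step C8-C4 rises to a double bond and C7-C8 drops to a single bond.

What is the reactant? In `[CH2:7]=[C:8](C)[CH2:4][S@:3](C)=[N:9]C(=O)c1cccnc1`, the sulfur S3 bears three groups: a methyl group, the methylene carbon C4, and N9 through a double bond. S3 is drawn as a stereocentre with a defined configuration. C4 is joined to C8, and C8 carries a methyl group and a double bond to the methylene end C7. The atoms run in a chain from N9 through S3, C4 and C8 to C7, and C7-N9 joins the two ends of that chain.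

What else sits on the nitrogen? N9 carries an acyl group. Its carbonyl carbon is joined to a pyridine ring, at the ring carbon one atom away from the ring nitrogen.

What is the product? In `[CH2:4]=[C:8](C)[CH2:7][N:9]([S:3]C)C(=O)c1cccnc1`, N9 has three single bonds: to C7, to S3 and to the carbonyl carbon. S3 has two neighbours, N9 and its methyl group, and is drawn with no stereocentre. C7 is a methylene link between C8 and N9, and C4 is the methylene end of the new double bond at C8.

All barriers rest on electronic energies from B3LYP-D3(BJ)/def2-SVP; the zero of every barrier is the reactant at its lowest located minimum; the structures are the gas-phase ones throughout, and a solvent model is laid on them in single-point calculations. In a conductor-like polarizable continuum model of acetonitrile this step's barrier is 14.7 kcal/mol; in the SMD (solvation model based on density) continuum model of acetonitrile it is 14.2 kcal/mol: the change of model shifts the barrier by -0.5 kcal/mol. Across the 70 steps counted in this class, a median shift of -0.7 kcal/mol is found, and a span of -0.8 kcal/mol to -0.4 kcal/mol for eight of ten; this step belongs to those counted and lies within that span. As for a further step of this class, to get the barrier in the SMD model of acetonitrile, take 0.7 kcal/mol off the one in the conductor-like model of acetonitrile, plus or minus 0.3 kcal/mol, the farthest that the span runs from its median; no error of a continuum model is in that margin, only the spread of the shift. With this step's own numbers the rule reads 14.7 kcal/mol less 0.7 kcal/mol, or 14.0 kcal/mol, while the SMD model of acetonitrile gives 14.2 kcal/mol; the gap, 0.2 kcal/mol, lies inside the margin; had nothing been taken off, 0.5 kcal/mol would lie between the two. On the same geometries the more reliable ωB97M-V/def2-TZVP puts this step's gas-phase barrier 11.0 kcal/mol higher than B3LYP-D3(BJ)/def2-SVP does.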